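The bonds to be made and broken in `C/[N:9]=[C:1](\C)[CH-:7][N+:8]#[C:3]C(F)(F)F>>C[n:9]1[c:1](C)[cH:7][n:8][c:3]1C(F)(F)F` come down to one change: C3-N9 forms, and nothing breaks. The drawing of the reactant is an open chain of five heavy atoms. N9 carries a methyl group and is doubly bonded to C1. C1 carries a second methyl group and is joined to C7, which bears the formal negative charge. C7 is joined to N8, which bears the formal positive charge, and N8 is triply bonded to C3, which carries the trifluoromethyl group. The new bond joins the two ends of this chain, so C3 and N9 become neighbours in a ring. The product is a five-membered ring with no formal charges. In a Kekulé form of that ring, C7-C1 rises to a double bond, C1-N9 drops to a single bond, and C3-N8 goes from triple to double. As drawn, from left to right, this step is a ring closure of a C-imidoyl nitrile ylide to an imidazole.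

How high is the barrier to this closure? From which starting point is it counted? What do other levels of theory give on the same geometries? Where does the step lead?

For the energies, what follows is electronic energy at ωB97M-V/def2-TZVP on geometries from B3LYP-D3(BJ)/def2-SVP in the gas phase wherever nothing else is named, with each barrier counted from the reactant at its lowest located minimum. The closure of C3-N9 has a barrier in electronic energy above the reactant at its lowest located minimum at ωB97M-V/def2-TZVP//B3LYP-D3(BJ)/def2-SVP in the gas phase that comes to 2.9 kcal/mol. The path of this step begins at a minimum that is a starting point of its own. The same saddle point, counted from there, has a barrier in electronic energy above the minimum at the reactant end of the path at ωB97M-V/def2-TZVP//B3LYP-D3(BJ)/def2-SVP in the gas phase that comes to 1.1 kcal/mol.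

The next question concerns the level of theory. On the geometries optimised at B3LYP-D3(BJ)/def2-SVP, the saddle point's and those of the minima on both sides, the barrier in electronic energy above the reactant at its lowest located minimum in the gas phase comes to 3.0 kcal/mol at B3LYP-D3(BJ)/def2-SVP, 3.6 kcal/mol at B3LYP-D3(BJ)/6-31G(d), 4.0 kcal/mol at PBE0-D3(BJ)/def2-TZVP and 2.9 kcal/mol at ωB97M-V/def2-TZVP. The shift against the geometry's own level comes next, one level at a time. Going from B3LYP-D3(BJ)/def2-SVP to B3LYP-D3(BJ)/6-31G(d)//B3LYP-D3(BJ)/def2-SVP, in electronic energy in the gas phase, moves the barrier, counted from the reactant at its lowest located minimum, by 0.5 kcal/mol, which counts as about the same. In the same way, going from B3LYP-D3(BJ)/def2-SVP to PBE0-D3(BJ)/def2-TZVP//B3LYP-D3(BJ)/def2-SVP, in electronic energy in the gas phase, moves the barrier, counted from the reactant at its lowest located minimum, by 0.9 kcal/mol, which counts as about the same.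

The closed ring is where the step leads. The step shows a reaction energy in electronic energy between the minima at the two ends of the path at B3LYP-D3(BJ)/def2-SVP in the gas phase that comes to -66.6 kcal/mol. It has a reaction energy in electronic energy between the minima at the two ends of the path at ωB97M-V/def2-TZVP//B3LYP-D3(BJ)/def2-SVP in the gas phase that comes to -70.4 kcal/mol.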